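`F/[CH:3]=[CH:2]/[CH:7]=[CH2:5].O=C1C=CC(=O)[CH:6]=[C:4]1F`

On seeing the two structures, the forecaster thought of a ring closure in which the four-carbon chain C3, C2, C7, C5 would add across C4-C6 in one go. The drawn structures say this much: C5-C4 forms, C3-C6 forms, and the new ring in the product has six atoms. C4 carries a fluorine in the quinone, and C3 carries the fluorine of the open chain.

The forecaster reasoned that C5-C4 would be the slower of the two new bonds, because C4 already bears fluorine and would become a carbon with four non-hydrogen neighbours. It reasoned, probably mistakenly, that the lone pairs of that fluorine would feed electron density to C4; such donation mainly enriches the far carbon, C6. The forecaster judged C6 to be the more electron-hungry carbon (probably wrongly, as the usual polarity gives that role to C4), so it expected C3-C6 to be the shorter contact at the saddle point and C5-C4 the longer one. For the barrier, the forecaster argued that quinones of this kind should react readily with simple dienes, that the fluorine on the ring should keep the quinone electron-poor, and that the fluorine on the chain should dampen the chain's donor ability somewhat. It also expected the chosen functional to give barriers above those of common hybrids. As to the look of the saddle point, the forecaster thought that the new bonds would still be long while partial bonding would already count, and it guessed a central transition state.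

Now to the calculation, starting with names: partner A is `[CH2:5]=[CH:7]/[CH:2]=[CH:3]/F`, which bears C2, C3, C5 and C7, and partner B is `O=C1C=CC(=O)[C:4](F)=[CH:6]1`, which bears C4 and C6. The reacting atoms form a ring of six atoms at the endo saddle point, which has a single imaginary frequency of 463i cm-1. The optimised structure shows C5-C4 at 2.20 Å at the transition state. On this contact, the forecast of 2.45 Å for C5-C4 came out 0.25 Å too long. The other new bond appears as C3-C6 at 2.21 Å. The forecast of 2.15 Å for C3-C6 came out 0.06 Å too short, which counts as a hit. Side by side, C5-C4 at the transition state, 2.20 Å, and C3-C6, 2.21 Å, are about the same.

How high is the climb? A word on conventions comes before the energy: unless something else is named, an energy here is an electronic energy at ωB97M-V/def2-TZVP on geometries from B3LYP-D3(BJ)/def2-SVP in the gas phase, and a barrier is counted from the separated molecules. The two molecules meet over a barrier in electronic energy above the separated molecules at ωB97M-V/def2-TZVP//B3LYP-D3(BJ)/def2-SVP in the gas phase that comes to 16.1 kcal/mol. For that climb, the blind forecast of 18.0 kcal/mol for the barrier in electronic energy above the separated molecules at ωB97M-V/def2-TZVP//B3LYP-D3(BJ)/def2-SVP in the gas phase came out 1.9 kcal/mol too high, which counts as a hit.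

What remains is how far the bonds have come at the top. To fix terms, bond orders are Wiberg bond orders in the IAO basis and charges are IAO charges, at B3LYP-D3(BJ)/def2-SVP. By that count C5-C4 has covered 35% of the way to its product bond order at the transition state, and C3-C6 has covered 35% of the way to its product bond order. Regarding the place of the saddle point along the path, the blind forecast that the transition state would be central does not hold: this is an early transition state.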